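Two carbonyl groups flank one methylene carbon in the reactant of `N[O:3][C:1](=O)[CH2:7][CH:9]=O>>O=[C:1]=[CH2:7].N[O:3][CH:9]=O`: C1 carries a doubly bonded oxygen and the single-bonded oxygen O3, which bears an amino group, and C9 is an aldehyde carbon with its doubly bonded oxygen and one hydrogen, while C7, with two hydrogens, stands between them. What changes in this step is this: a carbon-oxygen bond forms, a carbon-carbon bond breaks, a carbon-oxygen bond breaks and a carbon-carbon single bond becomes a double bond; the class of this step holds steps that start from one molecule, taken from two public data sets and computed anew, that share one pattern of such changes with it. For the class it counts which bonds change and which of them share an atom, nothing else in the molecule; no member has more than 10 non-hydrogen atoms. The reactant, `N[O:3][C:1](=O)[CH2:7][CH:9]=O`, is one open chain with no ring as drawn and no formal charge on any atom. O3 exchanges its carbon partner: the C1-O3 bond breaks and the C9-O3 bond forms. The C7-C9 bond breaks as well, in the same step, and the chain parts into two molecules. The C7-C1 bond rises to a double bond. At the saddle point the reacting atoms C1, C7, C9 and O3 form a ring of four atoms. The fragment holding C1 and C7 is ketene, `[CH2:7]=[C:1]=O`, in which C1 bears two double bonds, one to its oxygen and one to C7. The other fragment is the formate ester of hydroxylamine, `N[O:3][CH:9]=O`, in which C9 now bears O3 in place of C7, and O3 links the amino group to this formyl carbon. The two barriers are taken from the minimum at the reactant end of the path; one level serves throughout, B3LYP-D3(BJ)/def2-SVP, for geometries and harmonic frequencies too; free energies are for an ideal gas at 1 atm, 298.15 K; in this class one molecule passes through the saddle point. From electronic to Gibbs free energy a barrier adds three changes: zero-point energy, thermal enthalpy, and entropy times minus the temperature. -0.1 kcal/mol: that is the correction of this step, whose barrier is 57.3 kcal/mol in electronic energy and 57.2 kcal/mol in free energy. -2.8 kcal/mol is the median correction over 325 of the class's steps, and -4.6 kcal/mol to -1.5 kcal/mol holds four in five of them; the step told here lies over that range. To estimate a further step of this class, take 2.8 kcal/mol off its electronic barrier and expect to be within 1.8 kcal/mol, as for at least four in five counted steps. Applied here the rule yields 54.5 kcal/mol, the calculation 57.2 kcal/mol; that leaves 2.7 kcal/mol, which is outside the margin.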